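I start at the reactant end, with both molecules as drawn. The whole step reads `CO[Si:3]OC.CC(C)[SiH3:2]>>CO[SiH:3](OC)[SiH2:2]C(C)C`. The step drawn here, read from left to right, is an insertion of a silylene into the Si-H bond of a hydrosilane. Now I read the left side. In `CO[Si:3]OC` the atom Si3 has two neighbours, both oxygen atoms, and each oxygen carries a methyl group. That makes two methoxy groups on Si3. Nothing else is attached to it. In `CC(C)[SiH3:2]` the atom Si2 has four neighbours: the isopropyl carbon and three hydrogens. One of those hydrogens is H2. I mark it. Neither molecule carries a formal charge. Now the right side. In `CO[SiH:3](OC)[SiH2:2]C(C)C` Si3 has four neighbours: the two oxygen atoms, Si2 and the former H2. Si2 also has four: Si3, the isopropyl carbon and two hydrogens. So I can list the changes. Si3-Si2 forms. Si3-H2 forms. Si2-H2 breaks. Two bonds form and one breaks. The methoxy groups and the isopropyl group keep all their own bonds, so I leave them aside. Three atoms carry the change: Si3, Si2 and H2. That list is settled. I fix my terms next. Here the level is B3LYP-D3(BJ)/def2-SVP in the gas phase, energies are told in electronic energy and a barrier is measured from the complex of the two partners, save where something else is named. For the bonds, the bond orders are of Wiberg's kind, in the IAO basis and the charges are IAO charges. Where do Si3, Si2 and H2 stand near the start of the stretch? At 2% of the stretch of the path in which the bonds change, the electronic energy at B3LYP-D3(BJ)/def2-SVP in the gas phase is 4.0 kcal/mol above the complex of the two partners, with Si3-Si2 at 3.38 Å (bond order 0.05), Si3-H2 at 2.45 Å (0.05), Si2-H2 at 1.49 Å (0.90). I keep H2 in view. Where does the transition state lie? The transition state comes at 79% of the stretch of the path in which the bonds change. I turn to Si3-Si2, Si3-H2 and Si2-H2 at that point. At 79% of the stretch of the path in which the bonds change, the electronic energy at B3LYP-D3(BJ)/def2-SVP in the gas phase is 29.9 kcal/mol above the complex of the two partners, with Si3-Si2 at 2.38 Å (bond order 0.72), Si3-H2 at 1.80 Å (0.50), Si2-H2 at 1.74 Å (0.37). The point at 79% of that stretch is not the path's end: its energy stands 52.3 kcal/mol above the minimum at the product end of the path. The step has a reaction energy that comes to -22.4 kcal/mol between the minima at the two ends of the path, in electronic energy at B3LYP-D3(BJ)/def2-SVP in the gas phase. How high is the barrier? The calculation finds a 29.9 kcal/mol barrier above the complex of the two partners, in electronic energy at B3LYP-D3(BJ)/def2-SVP in the gas phase. Beside it stands a 27.3 kcal/mol barrier above the complex of the two partners, in electronic energy at ωB97M-V/def2-TZVP//B3LYP-D3(BJ)/def2-SVP in the gas phase. Is the transition state early or late? At the transition state the three forming and breaking bonds stand, on average, at 66% of their change in bond order; under 40% counts as early and over 60% as late, so it is late; the per cent of the stretch measures something else, the place on the way.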